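The question is which bonds change in the step `CC(C)/[CH:2]=[S+:5]/[O-:3].C[CH:6]=[CH2:4]>>CC(C)[C@H:2]1[S:5][O:3][CH2:4][C@@H:6]1C`, and how high its barrier is.

Two bonds have to be made, C2-C6 and O3-C4. C2-S5 drops to a single bond, and C6-C4 drops to a single bond. Nothing on the drawing breaks outright. S5-O3 is drawn as a single bond on both sides of the arrow, with a formal plus on S5 and a formal minus on O3 at the start and neither charge at the end.

Now the left side, atom by atom. The molecule `CC(C)/[CH:2]=[S+:5]/[O-:3]` holds a chain of three atoms, C2, S5 and O3. C2 carries the isopropyl group and one hydrogen and is double-bonded to S5, and O3 is the terminal atom of the chain. The partner `[CH2:4]=[CH:6]C` is propene: C6 carries the methyl group and one hydrogen, and C4 is the methylene end of the double bond. Each end of the chain meets one end of that double bond. As drawn, C2 meets C6, the carbon with the methyl group, and O3 meets C4, the methylene end.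

The product `CC(C)[C@H:2]1[S:5][O:3][CH2:4][C@@H:6]1C` is a saturated five-membered ring that runs C2, S5, O3, C4, C6 and back to C2. S5 stands between C2 and O3 and carries no formal charge. C4 is now a methylene group bonded to O3 and C6. C2 and C6 are neighbours in the ring, one with the isopropyl group and one with the methyl group, each with one hydrogen, and both are drawn as stereocentres.

One saddle point separates the two sides. At the transition state the reacting atoms form a ring of five atoms, and the arrangement is exo. What remains is the height of this crossing.

Each number in a solvent rests on single points at the gas-phase geometries, in electronic energy at B3LYP-D3(BJ)/def2-SVP, and is set against the gas phase; the barrier is counted from the complex of the two partners; up to 0.5 kcal/mol counts as about the same. The calculation gives this step a barrier of 18.5 kcal/mol in the gas phase. Acetonitrile raises the barrier by 0.4 kcal/mol in the conductor-like model and leaves it unchanged to the tenth of a kcal/mol in SMD: both count as about the same as in the gas phase. Toluene raises the barrier by 0.2 kcal/mol in the conductor-like model and lowers it by 0.1 kcal/mol in SMD: both count as about the same as in the gas phase. In the conductor-like model the barrier comes out about the same in acetonitrile and in toluene: 0.2 kcal/mol apart. The charges are IAO charges. The labelled atoms are C2 with its isopropyl group, S5, O3, C4 and C6 with its methyl group; at them C2-C6 and O3-C4 form, C2-S5 and C6-C4 each drop to a single bond, and S5-O3 is drawn single on both sides. Signs aside, the labelled atoms bear 0.49 e less charge at the transition state than at the reactant end of the path. Of every 100 steps computed alike whose labelled atoms bear over 0.10 e less charge, signs aside, at the transition state, acetonitrile in the conductor-like model lowers the barrier in 31, leaves it about the same in 35 and raises it in 34: this step is one of the 35 with about the same barrier; in SMD acetonitrile leaves this step's barrier about the same. A basis as small as def2-SVP describes oxidised sulfur poorly. B3LYP-D3(BJ)/def2-SVP puts this step's gas-phase barrier too low: on the same geometries ωB97M-V/def2-TZVP gives 26.0 kcal/mol.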